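The ring of atoms in which the bonds change, five of them at the saddle point, comes from this reaction: `[CH:5]#[N+:8][NH-:7].C1CC1[C:3]#[CH:9]>>C1CC1[c:3]1[cH:5][n:8][nH:7][cH:9]1`. As drawn, from left to right, this step is a 1,3-dipolar cycloaddition of a nitrile imine to an alkyne. Start with the left-hand molecule, `[CH:5]#[N+:8][NH-:7]`. It is a chain of three heavy atoms, with C5 and N7 at the two ends and N8 in the middle, bonded to both. C5 carries one hydrogen and is joined to N8 by a triple bond. N8 carries the positive charge and no hydrogen. N7 carries the negative charge and one hydrogen, and a single bond is drawn between it and N8. The partner is `C1CC1[C:3]#[CH:9]`. Its triple bond runs between C3 and C9. C3 carries a cyclopropyl group and C9 carries one hydrogen, so this is a terminal alkyne with one substituent. The three-membered ring of the cyclopropyl group is drawn the same on both sides of the arrow, and none of its bonds takes part. Two bonds form. C5, the carbon end of the nitrile imine, bonds to C3, the alkyne carbon with the cyclopropyl group, and C5-C3 is a new bond. N7, the nitrogen end, bonds to C9, the alkyne carbon with the hydrogen, and N7-C9 is a new bond. C5-N8 and C3-C9 are triple bonds on the left of the arrow, and on the right neither is triple. No atom is lost, and no hydrogen changes its place. The product, `C1CC1[c:3]1[cH:5][n:8][nH:7][cH:9]1`, is a pyrazole: a new five-membered ring of C3, C5, N8, N7 and C9, with the cyclopropyl group on C3, one hydrogen each on C5, N7 and C9, and no formal charge on N8 or N7. Counted from the separated molecules; in this class two molecules meet at the saddle point; all at B3LYP-D3(BJ)/def2-SVP in the gas phase, the geometries and harmonic frequencies too. Zero-point energy is what a molecule's vibrations keep at absolute zero; a barrier takes in its change from starting point to saddle point. This reaction's barrier: 8.0 kcal/mol in electronic energy, 9.1 kcal/mol with zero-point energy; the correction is +1.1 kcal/mol. In the 108 reactions counted for this class the median correction is +0.8 kcal/mol, four in five from +0.5 kcal/mol to +1.1 kcal/mol. What to try on a further reaction of the class: add 0.8 kcal/mol, allow a margin of 0.3 kcal/mol; at least four cases in five stayed inside that. For this reaction the sum is 8.8 kcal/mol, the computed barrier 9.1 kcal/mol: a gap of 0.3 kcal/mol, inside the margin.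

How often such an estimate holds was counted on some computed cases of the class; for further cases it may hold less often.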